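In `[CH:7]#[N+:9][CH2-:4].COC[CH:3]=[CH2:8]>>COC[C@@H:3]1[CH2:4][N:9]=[CH:7][CH2:8]1` you have to make C7-C8 and C4-C3, while C3-C8 drops to a single bond. The step drawn here, read from left to right, is a 1,3-dipolar cycloaddition of a nitrile ylide to an alkene. What are the two molecules on the left? `[CH:7]#[N+:9][CH2-:4]` is the nitrile ylide: C7 is its carbon end with one hydrogen, N9 bears the formal plus charge, and C4 is a methylene end with the formal minus charge. `[CH2:8]=[CH:3]COC` is the alkene: C8 is its methylene end, and C3 bears one hydrogen and a methoxymethyl group. And on the right? You find one molecule, `COC[C@H:3]1[CH2:8][CH:7]=[N:9][CH2:4]1`, with a ring of five atoms: C3, C4, N9, C7 and C8. Does any bond break outright? As drawn, none does. What becomes of the ylide's triple bond? It becomes the carbon-nitrogen double bond of the ring, and the formal charges on N9 and C4 are gone. Where is the methoxymethyl group now? It stands on C3, which is a stereocentre in the product as drawn. The two reaction energies told here are taken between the separate, relaxed molecules of the two sides, as the product side's energy less the reactant side's; throughout this class two molecules become one; geometries, harmonic frequencies and energies are all computed at B3LYP-D3(BJ)/def2-SVP in the gas phase; free energies are for ideal gases at 298.15 K, each species at 1 atm. In electronic energy the reaction energy is -72.3 kcal/mol, in free energy -53.0 kcal/mol: this step's correction comes to +19.3 kcal/mol. The entropy term alone comes to +14.3 kcal/mol: the product is one molecule where two moved and turned freely, and that motion is now vibration; beside the entropy term stands +5.0 kcal/mol of zero-point energy and thermal enthalpy. Class aside, over 22,021 computed steps in which two molecules become one, none larger than 28 non-hydrogen atoms, +18.1 kcal/mol is the median correction, and from +16.1 kcal/mol to +19.7 kcal/mol lie four in five; for a similar step of a class not counted here: add 18.1 kcal/mol to its electronic reaction energy; margin 2.0 kcal/mol. That margin comes from the classes counted, most of them cycloadditions, and does not hold for every class: many steps that join two molecules add only about 15 kcal/mol. Within the class, over 262 counted steps, the correction has its median at +19.4 kcal/mol; +18.3 kcal/mol to +20.3 kcal/mol holds four of five; this step lies inside that range. The reaction energy in free energy of a further step of this class is estimated by its electronic reaction energy plus 19.4 kcal/mol, the margin being 1.1 kcal/mol, that range's farthest reach from its median; neither margin says how accurate a reaction energy is at this level: each measures the spread of the correction. Worked on this step, the rule by the count of molecules gives -54.2 kcal/mol; computed: -53.0 kcal/mol; 1.2 kcal/mol apart, inside the count's margin of 2.0 kcal/mol. The class's rule yields -72.3 kcal/mol plus 19.4 kcal/mol, that is -52.9 kcal/mol, and leaves 0.1 kcal/mol to the computed -53.0 kcal/mol: inside the class's margin of 1.1 kcal/mol; on this step the class's rule is the closer of the two.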